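Seeing `C1C[N+:9]([O-:6])=[CH:1]C1.c1cc(C[C:8]#[CH:3])co1>>c1cc(C[C:8]2=[CH:3][O:6][N:9]3CCC[C@@H:1]32)co1`, the forecaster thought of the methylene group between the triple bond and the furan ring. The step drawn here, read from left to right, is a 1,3-dipolar cycloaddition of a nitrone to an alkyne. Partner A is `[O-:6][N+:9]1=[CH:1]CCC1`, which bears C1, O6 and N9, and partner B is `[CH:3]#[C:8]Cc1ccoc1`, which bears C3 and C8. In the drawing, C1 is the ring carbon double-bonded to N9, N9 also carries O6, C3 is the terminal carbon of the triple bond, and C8 is the inner carbon that bears the methylene group. C1-C8 and O6-C3 form, C1-N9 drops to a single bond, C8-C3 drops from a triple to a double bond, and the product holds a new five-membered ring of C1, C8, C3, O6 and N9, fused to the old ring through C1-N9.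

The forecaster reasoned that the methylene group would insulate the furan ring from the triple bond. It thought that the alkyne would then behave like a simple alkyl-substituted one, neither strongly electron-rich nor electron-poor. The forecaster judged that the two partners would show no strong polarization, and it expected the barrier to lie somewhat above that of an electron-poor alkyne. Bending the linear alkyne should also cost energy. For the geometry, the forecaster mistook C1 for the nucleophilic end, which in a nitrone is the oxygen, and reasoned that C1-C8 should be the shorter of the two contacts at the transition state. Both forming bonds should still stand far from their final lengths, with the alkyne only partly bent, and the forecaster concluded that the transition state would be early.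

As to the energies, what follows is enthalpy at ωB97M-V/def2-TZVP on geometries from B3LYP-D3(BJ)/def2-SVP in the gas phase, with each barrier counted from the separated molecules, wherever nothing else is named. The path runs in one stage, and its saddle point has a single imaginary frequency of 434i cm-1. Of the two new bonds, C1-C8 makes up 58% of the stretching of the two forming bonds in the imaginary mode, and O6-C3 makes up 42% of the stretching of the two forming bonds in the imaginary mode. A first figure for the climb is a 7.6 kcal/mol barrier above the separated molecules, in electronic energy at B3LYP-D3(BJ)/def2-SVP in the gas phase. The second figure is a 13.6 kcal/mol barrier above the separated molecules, in enthalpy at ωB97M-V/def2-TZVP//B3LYP-D3(BJ)/def2-SVP in the gas phase. The blind forecast of 17.0 kcal/mol for the barrier in enthalpy above the separated molecules at ωB97M-V/def2-TZVP//B3LYP-D3(BJ)/def2-SVP in the gas phase proved 3.4 kcal/mol too high. The finished reaction has a reaction energy of -46.8 kcal/mol between the separate, relaxed molecules of the two sides, in enthalpy at ωB97M-V/def2-TZVP//B3LYP-D3(BJ)/def2-SVP in the gas phase.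

The two new contacts come next. The optimised structure has C1-C8 at 2.21 Å at the transition state. The forecast of 2.20 Å for C1-C8 proved 0.01 Å too short, which counts as a hit. At the oxygen end the same structure has O6-C3 at 2.05 Å. The forecast of 2.35 Å for O6-C3 proved 0.30 Å too long. For comparison, the bonds in the finished ring have C1-C8 at 1.52 Å at the product end of the path and O6-C3 at 1.36 Å.

Each partner pays a price to take up its shape at the saddle point. The electronic distortion energy of partner A at B3LYP-D3(BJ)/def2-SVP in the gas phase, 14.2 kcal/mol, is larger than that of partner B, 12.1 kcal/mol. Against that cost stands an electronic interaction energy of -18.6 kcal/mol between the two distorted partners at the transition state at B3LYP-D3(BJ)/def2-SVP in the gas phase. Across the frontier orbitals, the gap from the HOMO of partner A to the LUMO of partner B at B3LYP-D3(BJ)/def2-SVP, 6.0 eV, and the gap from the HOMO of partner B to the LUMO of partner A at B3LYP-D3(BJ)/def2-SVP, 5.9 eV, are about the same.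

The charges are IAO charges and the bond orders are of Wiberg's kind, in the IAO basis, at B3LYP-D3(BJ)/def2-SVP. Between the two molecules, partner A has given up 0.06 e of charge at the transition state, and partner B has taken up 0.06 e of charge at the transition state. At the oxygen end the path shows O6 with a charge of -0.52 e at the reactant end of the path and O6 with a charge of -0.41 e at the transition state. At the terminal carbon of the triple bond the path shows C3 with a charge of -0.23 e at the reactant end of the path and C3 with a charge of -0.16 e at the transition state. For the two new bonds, the bond order of C1-C8 at the transition state, 0.34, and that of O6-C3, 0.35, are about the same. Elsewhere in the forming ring the same point has a bond order of 1.36 for C1-N9 at the transition state, a bond order of 2.47 for C8-C3 and a bond order of 1.23 for O6-N9.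

How far have the new bonds come? C1-C8 has covered 34% of the way to its product bond order, and O6-C3 has covered 32% of the way to its product bond order. On average the two forming bonds stand at 33% of their change in bond order. The blind forecast that the transition state would be early holds: this is an early transition state.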